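`O=[N+]([O-])/[CH:2]=[CH:8]/[CH:4]=[CH2:5].C1CC1[CH:6]=[O:3]`

Start with the bonds, C5-C6 and C2-O3, and read them off the reaction as drawn: `O=[N+]([O-])/[CH:2]=[CH:8]/[CH:4]=[CH2:5].C1CC1[CH:6]=[O:3]>>O=[N+]([O-])[C@H:2]1[CH:8]=[CH:4][CH2:5][C@@H:6](C2CC2)[O:3]1`. As drawn, from left to right, this step is a hetero-Diels-Alder reaction of a diene with a heterodienophile.

What are the two molecules? On the left you have `[CH2:5]=[CH:4]/[CH:8]=[CH:2]/[N+](=O)[O-]`, an open chain of four carbons, C2, C8, C4 and C5, with double bonds between C2 and C8 and between C4 and C5. C2 carries a nitro group and one hydrogen, C8 and C4 carry one hydrogen each, and C5 is a methylene end. The double bond at C2 is drawn trans, with the nitro group and C4 on opposite sides. The second molecule is `[O:3]=[CH:6]C1CC1`, an aldehyde: C6 is double-bonded to O3 and carries one hydrogen and a cyclopropyl group, a ring of three carbons.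

Which atoms meet? The methylene end C5 meets the aldehyde carbon C6, and C5-C6 forms as a new carbon-carbon bond. At the other end of the chain, C2, the carbon with the nitro group, meets the aldehyde oxygen O3, and C2-O3 forms as a new carbon-oxygen bond. What happens to the double bonds? C5-C4 drops to a single bond, C8-C2 drops to a single bond, and C6-O3 drops to a single bond. C4-C8, drawn single in the diene, rises to a double bond.

What is new in the product? A six-membered ring of five carbons and one oxygen, with O3 between C2 and C6. C2 now bears the nitro group, C6 bears the cyclopropyl group, and both are stereocentres as drawn. And the saddle point? Its reacting atoms form a ring of six atoms, and it is endo.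

Counted from the separated molecules: electronic energies, gas phase, geometries from B3LYP-D3(BJ)/def2-SVP throughout. Between M06-2X/def2-TZVP and ωB97M-V/def2-TZVP this step's barrier moves by -0.3 kcal/mol: from 31.0 kcal/mol to 30.7 kcal/mol. The 638 steps of its class computed alike show -0.2 kcal/mol in the median for that change, eight of ten between -1.2 kcal/mol and +0.8 kcal/mol: this step lies inside that span. A small median move, -0.2 kcal/mol: on a next step of this class computed alike allow for 1.0 kcal/mol around the barrier at M06-2X/def2-TZVP with the median added: so near the sum came to the barrier at ωB97M-V/def2-TZVP in eight of ten or more of these steps. For this step the sum is 30.8 kcal/mol and the barrier at ωB97M-V/def2-TZVP 30.7 kcal/mol: 0.1 kcal/mol apart, within the allowance.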